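Look at the board with me: `CCOC(=O)c1ccc(-[c:3]2[n:9][n:8][n:6](C)[n:7]2)o1>>CCOC(=O)c1ccc([C:3]#[N+:7][N-:6]C)o1.[N:9]#[N:8]`. What strikes you first if all you have is the drawing? The forecaster thought that the whole barrier would be the price of tearing this ring apart. As drawn, from left to right, this step is a loss of dinitrogen from a 2,5-disubstituted tetrazole to a nitrile imine.

Now read the structures as that forecaster did. The five-membered ring holds C3 and four nitrogens, with the methyl group on N6 and the furan ring, which carries the ester group, on C3. Two bonds must break, C3-N9 and N6-N8, and N8 and N9 leave as dinitrogen.

What could pay back part of the price? The forecaster reasoned that the very stable triple bond of dinitrogen would return some of it. It also reasoned that the furyl group on C3 would ease the fragmentation a little by delocalising the developing dipole. The forecaster guessed a firm figure for the barrier from these two thoughts.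

And the geometry? The forecaster reasoned that N6, with its methyl group, would hold on to N8 longer. It expected N6-N8 to be somewhat less stretched at the transition state than C3-N9. It also expected the fragmentation to cost energy overall. The forecaster argued that the product triple bonds would be largely formed once both ring bonds were so stretched. It concluded that the transition state would be late.

Now you can open the calculation. Start with C3-N9: the optimised structures show a C3-N9 distance of 1.36 Å at the reactant end of the path and a C3-N9 distance of 1.81 Å at the transition state. The forecast of 2.05 Å for C3-N9 came out 0.24 Å too long.

On to the other breaking bond: the ring starts with an N6-N8 distance of 1.33 Å at the reactant end of the path, and the saddle point has an N6-N8 distance of 2.14 Å at the transition state. The forecast of 1.95 Å for N6-N8 came out 0.19 Å too short.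

How far have the bonds come at that point? For this question, by bond order is meant the Wiberg bond order in the IAO basis, by charge the IAO charge, at B3LYP-D3(BJ)/def2-SVP. The bond order of C3-N9 at the transition state, 0.52, is larger than that of N6-N8, 0.34. The remaining bonds on the list carry a C3-N7 bond order of 1.82 at the transition state, an N8-N9 bond order of 2.51 and an N7-N6 bond order of 1.45. C3-N9 stands at 61% of its change in bond order, and N6-N8 stands at 74% of its change in bond order. On average the two breaking bonds stand at 68% of their change in bond order, and the calculation adds a synchronicity of 0.91 at the transition state. The blind forecast that the transition state would be late holds: the transition state is late.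

What about the charge on the methyl-bearing nitrogen? The two ends of that comparison are N6 with a charge of 0.15 e at the reactant end of the path and N6 with a charge of -0.15 e at the transition state.

How high is the pass, then? Energies are given in electronic energy with zero-point energy at ωB97M-V/def2-TZVP//B3LYP-D3(BJ)/def2-SVP in the gas phase, unless something else is named, and a barrier is counted from the reactant at its lowest located minimum. For the two sides of the step, you get a reaction energy in electronic energy with zero-point energy between the separate, relaxed molecules of the two sides at ωB97M-V/def2-TZVP//B3LYP-D3(BJ)/def2-SVP in the gas phase that comes to 20.4 kcal/mol. And the saddle point? With the saddle point and the minima on both sides kept as optimised at B3LYP-D3(BJ)/def2-SVP, the barrier in electronic energy with zero-point energy above the reactant at its lowest located minimum in the gas phase comes to 40.0 kcal/mol at B3LYP-D3(BJ)/def2-SVP, 38.7 kcal/mol at B3LYP-D3(BJ)/6-31G(d), 49.1 kcal/mol at M06-2X/6-31G(d), 47.9 kcal/mol at ωB97X-D/6-311+G(d,p) and 48.3 kcal/mol at ωB97M-V/def2-TZVP. The blind forecast of 38.0 kcal/mol for the barrier in electronic energy with zero-point energy above the reactant at its lowest located minimum at ωB97M-V/def2-TZVP//B3LYP-D3(BJ)/def2-SVP in the gas phase came out 10.3 kcal/mol too low.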